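`O=[C:6]([N:2]=[N+:7]=[N-:4])[c:5]1cccc(-c2cccnc2)c1`

Notes on this step, for later. C5-N2 has to form, while C5-C6 and N2-N7 have to break. The step as drawn is `O=[C:6]([N:2]=[N+:7]=[N-:4])[c:5]1cccc(-c2cccnc2)c1>>[N:4]#[N:7].O=[C:6]=[N:2][c:5]1cccc(-c2cccnc2)c1`. As drawn, from left to right, this step is a Curtius rearrangement.

Reading the left side: C5 is a carbon of a benzene ring, and a pyridine ring stands meta to it on that same ring. C6 is the carbonyl carbon, bonded to C5, to the oxygen and to N2. N2 starts a chain of three nitrogens, N2, N7 and N4, with a formal plus charge on N7 and a formal minus charge on N4.

Reading the right side: N4 and N7 have left as dinitrogen, `[N:4]#[N:7]`, and the remaining molecule is `O=[C:6]=[N:2][c:5]1cccc(-c2cccnc2)c1`. There C5 is bonded to N2, and C6 stands between N2 and the oxygen, with no bond to the ring. So the ring carbon C5 changes partner, from C6 to N2. In the drawing, C6-N2 rises to a double bond, and N7-N4 is double on the left and triple on the right. Both formal charges are gone on the right, and nothing on the pyridine ring changes.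

Conventions to keep straight from here on. The level is B3LYP-D3(BJ)/def2-SVP in the gas phase and the energies are given in electronic energy, unless something else is named; a barrier is counted from the minimum at the reactant end of the path. By bond order is meant the Wiberg bond order in the IAO basis. The path has a single stage.

Where along that path does the transition state lie? The transition state comes at 22% of the stretch of the path in which the bonds change, and judged by how far the bond changes have come, the transition state is early.

How high does it stand? The calculation gives a barrier of 41.0 kcal/mol in electronic energy above the minimum at the reactant end of the path at B3LYP-D3(BJ)/def2-SVP in the gas phase. Beside that number stands a barrier of 31.8 kcal/mol in electronic energy above the minimum at the reactant end of the path at ωB97M-V/def2-TZVP//B3LYP-D3(BJ)/def2-SVP in the gas phase.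

Does N2-N7 change together with the two bonds at C5, or one after the other? Along the path N2-N7 changes before C5-N2, and along the path N2-N7 changes before C5-C6.

How does N2-N7 stand against the bonds at C5 at the saddle point itself? At the transition state, N2-N7 is further along than C5-N2, and at the transition state, C5-C6 is less advanced than N2-N7.

The next atom to look at is N2: C5-N2 forms there and N2-N7 breaks there. In the calculation, at 49% of the stretch of the path in which the bonds change the electronic energy at B3LYP-D3(BJ)/def2-SVP in the gas phase is 17.1 kcal/mol above the minimum at the reactant end of the path, with C5-N2 at 1.74 Å (bond order 0.62), C5-C6 at 1.70 Å (0.43), N2-N7 at 2.24 Å (0.05).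

Now C5-C6, the bond that ties the ring to C6, and C5-N2 again. On the computed path, at 99% of that stretch the energy is -30.0 kcal/mol, with C5-N2 at 1.44 Å (bond order 0.96), C5-C6 at 2.14 Å (0.05), N2-N7 at 2.71 Å (0.01). At 99% of that stretch the path is not yet at its end: the energy there lies 16.5 kcal/mol above the minimum at the product end of the path. The step has a reaction energy in electronic energy between the minima at the two ends of the path at B3LYP-D3(BJ)/def2-SVP in the gas phase that comes to -46.5 kcal/mol. With the geometries unchanged, a better level, ωB97M-V/def2-TZVP, gives this step a reaction energy of -54.7 kcal/mol.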